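One bond has to be made and one has to be broken in `C[C@@:7](Oc1ccccc1)([CH2:3][CH:5]=[CH2:9])[CH:1]=[CH2:2]>>C/[C:7](Oc1ccccc1)=[CH:1]\[CH2:2][CH2:9][CH:5]=[CH2:3]`: C9-C2 forms and C3-C7 breaks. On the left side, C7 carries a methyl group, a phenoxy group, a vinyl group made up of C1 and C2, and an allyl group that runs from C3 through C5 to C9. Read along the carbons, C2, C1, C7, C3, C5 and C9 make a chain of six atoms with a double bond at each end. The new bond joins the two ends of this chain, and the bond that breaks lies at its centre. The drawn structures also demand changes in the bonds between: C5-C3 rises to a double bond, C7-C1 rises to a double bond, C9-C5 drops to a single bond and C1-C2 drops to a single bond. The methyl group and the phenoxy group stay on C7 in the product. The step drawn here, read from left to right, is a Cope rearrangement.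

The saddle point and the minima on both sides were optimised at B3LYP-D3(BJ)/def2-SVP, and at the saddle point the reacting atoms form a ring of six atoms with a boat shape. Every other level named below is a single point on those optimised structures. How high is the barrier at each level? What does the reaction energy come to at each? And how large is each shift against the level of the geometry?

Here the level is B3LYP-D3(BJ)/def2-SVP in the gas phase, energies are told in electronic energy and a barrier is measured from the reactant at its lowest located minimum, save where something else is named. For the step, the calculation arrives at a barrier that comes to 37.7 kcal/mol in electronic energy above the reactant at its lowest located minimum at B3LYP-D3(BJ)/def2-SVP in the gas phase. The two minima yield a reaction energy that comes to -5.3 kcal/mol in electronic energy between the reactant and the product, each at its lowest located minimum at B3LYP-D3(BJ)/def2-SVP in the gas phase.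

Next in line is B3LYP-D3(BJ)/6-31G(d). The step now has a barrier that comes to 37.7 kcal/mol in electronic energy above the reactant at its lowest located minimum at B3LYP-D3(BJ)/6-31G(d)//B3LYP-D3(BJ)/def2-SVP in the gas phase. Its two minima come out with a reaction energy that comes to -5.4 kcal/mol in electronic energy between the reactant and the product, each at its lowest located minimum at B3LYP-D3(BJ)/6-31G(d)//B3LYP-D3(BJ)/def2-SVP in the gas phase. What is the shift here? From B3LYP-D3(BJ)/def2-SVP to B3LYP-D3(BJ)/6-31G(d)//B3LYP-D3(BJ)/def2-SVP the barrier, counted from the reactant at its lowest located minimum, moves by 0.0 kcal/mol: the two values count as about the same; both barriers are in electronic energy in the gas phase.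

Then ωB97X-D/def2-TZVP and ωB97X-D/6-311+G(d,p) are taken, one basis set after the other. The former assigns the step a barrier that comes to 45.5 kcal/mol in electronic energy above the reactant at its lowest located minimum at ωB97X-D/def2-TZVP//B3LYP-D3(BJ)/def2-SVP in the gas phase. For the two minima, the calculation returns a reaction energy that comes to -5.3 kcal/mol in electronic energy between the reactant and the product, each at its lowest located minimum at ωB97X-D/def2-TZVP//B3LYP-D3(BJ)/def2-SVP in the gas phase. The size of the shift comes next: from B3LYP-D3(BJ)/def2-SVP to ωB97X-D/def2-TZVP//B3LYP-D3(BJ)/def2-SVP the barrier, counted from the reactant at its lowest located minimum, rises by 7.8 kcal/mol; both barriers are in electronic energy in the gas phase. The latter assigns the step a barrier that comes to 46.0 kcal/mol in electronic energy above the reactant at its lowest located minimum at ωB97X-D/6-311+G(d,p)//B3LYP-D3(BJ)/def2-SVP in the gas phase. Its two minima are separated by a reaction energy that comes to -4.6 kcal/mol in electronic energy between the reactant and the product, each at its lowest located minimum at ωB97X-D/6-311+G(d,p)//B3LYP-D3(BJ)/def2-SVP in the gas phase. And the shift for this pair of levels? From B3LYP-D3(BJ)/def2-SVP to ωB97X-D/6-311+G(d,p)//B3LYP-D3(BJ)/def2-SVP the barrier, counted from the reactant at its lowest located minimum, rises by 8.3 kcal/mol; both barriers are in electronic energy in the gas phase.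

One level remains, ωB97M-V/def2-TZVP. On the same structures, the step is assigned a barrier that comes to 46.6 kcal/mol in electronic energy above the reactant at its lowest located minimum at ωB97M-V/def2-TZVP//B3LYP-D3(BJ)/def2-SVP in the gas phase. The two minima then give a reaction energy that comes to -3.8 kcal/mol in electronic energy between the reactant and the product, each at its lowest located minimum at ωB97M-V/def2-TZVP//B3LYP-D3(BJ)/def2-SVP in the gas phase. What is the shift in this last case? From B3LYP-D3(BJ)/def2-SVP to ωB97M-V/def2-TZVP//B3LYP-D3(BJ)/def2-SVP the barrier, counted from the reactant at its lowest located minimum, rises by 8.9 kcal/mol; both barriers are in electronic energy in the gas phase.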